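Take the two molecules at the reactant end of the path, as drawn: `C1CC1[C:5]#[N+:4][O-:7].CC[C:1]#[C:9]C>>CC[c:1]1[o:7][n:4][c:5](C2CC2)[c:9]1C`. On the left stands `[O-:7][N+:4]#[C:5]C1CC1`. Its C5 carries a cyclopropyl ring and is joined by a triple bond to N4. N4 bears a formal positive charge and is bonded to O7, which bears a formal negative charge. Beside it stands `C[C:9]#[C:1]CC`, whose triple bond joins C1 and C9. C1 carries an ethyl group, C9 a methyl group, and neither of them bears a hydrogen.

The step drawn here, read from left to right, is a 1,3-dipolar cycloaddition of a nitrile oxide to an alkyne.

Two bonds form: C5-C9 and O7-C1. No bond is drawn as breaking: N4 stays bonded to O7 and to C5, and C1 stays bonded to C9. All atoms of both molecules stand in the one product, `CC[c:1]1[o:7][n:4][c:5](C2CC2)[c:9]1C`, which holds a ring of five atoms. C1, C5 and C9 are its three carbons, N4 its nitrogen and O7 its oxygen. O7 is bonded there to the carbon with the ethyl group, and C5 to the carbon with the methyl group. The cyclopropyl ring on C5, with its three carbons, is drawn alike on both sides, and the formal charges on N4 and O7 are absent from the drawn ring.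

The drawing fixes where the path starts and where it arrives. The way between them is what the calculation supplies, and its numbers need a common footing. Energies are given in electronic energy at B3LYP-D3(BJ)/def2-SVP in the gas phase, unless something else is named, and a barrier is counted from the complex of the two partners. Bond orders are Wiberg bond orders in the IAO basis.

How far apart do C5 and C9 stand, and O7 and C1, as the path enters the stretch in which their bonds change? At 2% of the stretch of the path in which the bonds change the electronic energy at B3LYP-D3(BJ)/def2-SVP in the gas phase is 13.9 kcal/mol above the complex of the two partners, with C5-C9 at 2.53 Å (bond order 0.07), O7-C1 at 2.54 Å (0.06).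

Where does the transition state lie? The transition state is reached at 23% of the stretch of the path in which the bonds change.

How high does the transition state stand? In the calculation the climb comes out as a barrier of 18.2 kcal/mol above the complex of the two partners, in electronic energy at B3LYP-D3(BJ)/def2-SVP in the gas phase, set beside a barrier of 20.5 kcal/mol above the complex of the two partners, in electronic energy at ωB97M-V/def2-TZVP//B3LYP-D3(BJ)/def2-SVP in the gas phase.

How far have the two forming bonds come at the transition state, measured in bond order? The two forming bonds have made 19% of their change in bond order at the transition state, on average: by that measure (under 40% early, over 60% late) it is early; where it lies on the way, in per cent of the stretch, is another measure. The path runs in one stage.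

What lengths and bond orders do C5-C9 and O7-C1 reach at the close of the stretch in which they change? At 99% of the stretch of the path in which the bonds change the electronic energy at B3LYP-D3(BJ)/def2-SVP in the gas phase is 57.1 kcal/mol below the complex of the two partners, with C5-C9 at 1.48 Å (bond order 1.15), O7-C1 at 1.45 Å (1.04). The point at 99% of that stretch is not the path's end: its energy stands 17.0 kcal/mol above the minimum at the product end of the path. The step as drawn has a reaction energy of -74.1 kcal/mol between the minima at the two ends of the path, in electronic energy at B3LYP-D3(BJ)/def2-SVP in the gas phase.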